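To the forecaster, the charged partner looked like a polarised, energy-rich tautomer of a plain oxime ether. The forecaster reasoned that anything returning it to a neutral oxime ether should release much energy. It reasoned that the carbanionic carbon should attack the imine carbon readily, and that the imine nitrogen should be basic enough to take the proton. On the barrier the forecaster argued that a ready-made carbanion, the cancelling of charge and a new carbon-carbon bond should keep the climb small. It thought that the two methyl groups on the imine carbon would add to the cost as a quaternary carbon is built next to another methyl group, and it thought that a bent proton transfer in a tight ring would add some cost too. With so much energy expected to be released, the forecaster concluded that the transition state should be early. The carbon-carbon contact was expected to be long, and the N-H bond of the charged nitrogen was expected to be stretched only somewhat.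

The drawn structures themselves say the following. The reactants are the imine `CC(C)=N` and the charged partner `C/[C-]=[NH+]\OC`, and with labels the step reads `C[C:8](C)=[NH:7].CO/[NH+:6]=[C-:9]\C>>CO/[N:6]=[C:9](\C)[C:8](C)(C)[NH2:7]`. In the charged reactant N6 bears a formal positive charge, the hydrogen H6 and a methoxy group, and C9 bears a formal negative charge and a methyl group. In the imine, C8 carries two methyl groups and is doubly bonded to N7. Between reactants and product C8-C9 forms, N7-H6 forms and N6-H6 breaks, while C8-N7 drops to a single bond. The product `CO/[N:6]=[C:9](\C)[C:8](C)(C)[NH2:7]` is one neutral molecule. The reacting atoms C9, C8, N7, H6 and N6 make up a ring of five atoms at the saddle point.

The geometry of that ring comes next: the calculation gives C8-C9 at 2.16 Å and N7-H6 at 1.50 Å and N6-H6 at 1.15 Å at the transition state. For the proton between its two nitrogen atoms, N7-H6 at the transition state, 1.50 Å, is longer than N6-H6, 1.15 Å. A note on definitions: the charges are IAO charges and the bond orders are of Wiberg's kind, in the IAO basis, at B3LYP-D3(BJ)/def2-SVP on the data set's geometries. On the shares of change the calculation gives these values: C8-C9 has made 39% of its change in bond order at the transition state, N7-H6 has made 31% of its change in bond order, and N6-H6 has made 32% of its change in bond order. As an average, the three forming and breaking bonds have made 34% of their change in bond order on average. The calculation also gives a C8-N7 bond order of 1.48 and a synchronicity of 0.93 at the transition state. The charges found in the ring include C9 with a charge of -0.04 e at the transition state and N7 with a charge of -0.58 e.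

The question of height needs a convention: what follows is electronic energy at B3LYP-D3/TZVP in the gas phase wherever nothing else is named, with each barrier counted from the separate reactants, each as the data set optimised it on its own. Bond orders and charges are ours, at B3LYP-D3(BJ)/def2-SVP on the geometries of the RGD1 data set; the energies are that set's own, at B3LYP-D3/TZVP; the set assigned the saddle point to this reaction with a trained classifier, and it reports no path followed from it at a DFT level. The calculation gives a barrier in electronic energy at B3LYP-D3/TZVP in the gas phase (above the separate reactants, each as the data set optimised it on its own) that comes to 4.3 kcal/mol. For the whole step it gives a reaction energy in electronic energy at B3LYP-D3/TZVP in the gas phase (between the molecules of the two sides, each as the data set optimised it on its own) that comes to -53.6 kcal/mol. The way back faces a 57.9 kcal/mol reverse barrier in electronic energy at B3LYP-D3/TZVP in the gas phase (above the product as the data set optimised it on its own).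

The verdicts can now be taken item by item. On the barrier: the blind forecast of 10.0 kcal/mol for the barrier in electronic energy at B3LYP-D3/TZVP in the gas phase (above the separate reactants, each as the data set optimised it on its own) came out 5.7 kcal/mol too high. On the position of the saddle point: the blind forecast that the transition state would be early holds: the transition state is early. On the carbon-carbon contact: the blind forecast of 2.15 Å for C8-C9 at the transition state came out 0.01 Å too short, which counts as a hit. On the N-H bond of the charged nitrogen: the forecast of 1.20 Å for N6-H6 came out 0.05 Å too long, which counts as a hit.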